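`[CH2:4]1[N:2]([CH2:6][CH2:5][CH2:1][CH2:3]1)S(=O)([C@@H]1CC[C@H](N(c2ccc(Cl)cc2)C1)c1c(cc(cc1)Cl)Cl)=O`

A sulfonyl group sits on N2. Its sulfur also carries a second piperidine ring, bonded there through a ring carbon. That second ring holds a para-chlorophenyl group on its nitrogen and a dichlorophenyl group on the carbon beside that nitrogen. Here is the whole molecule: `[CH2:4]1[N:2]([CH2:6][CH2:5][CH2:1][CH2:3]1)S(=O)([C@@H]1CC[C@H](N(c2ccc(Cl)cc2)C1)c1c(cc(cc1)Cl)Cl)=O`.

I look for the part that moves. It is the ring C6-C5-C1-C3-C4-N2. Its five carbons are all methylene groups. C4 and C6 flank N2, and C1 sits opposite it. I count the bonds at N2: sulfur, C4 and C6. The sulfonyl group is the only substituent on this ring. What happens here is a piperidine ring passing out of its chair. No bond forms or breaks in this step, and the start and the end are drawn alike. The drawing gives me connections and leaves the shape open.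

I put my questions down. Which shape does the ring reach? Does N2 stay flat, or does it go pyramidal along the way? How much pucker does the ring carry at each point? What does the trip cost, and what does the return cost?

The origin of energies and coordinates is a neural network potential, OrbMol v2. I take the shapes first. A chair stands at the start and a twist-boat at the end. In the chair the sum of the three bond angles at N2 is about 360°, at the transition state 360°, in the twist-boat about 350°. The potential aims to copy ωB97M-V with def2-TZVPD. At the saddle point the total pucker of the ring comes to 0.58 Å; it is 0.56 Å in the chair and 0.77 Å in the twist-boat. The measure is gas-phase electronic energy, from the starting minimum. The ring must cross a 7.6 kcal/mol barrier. A single initial conformer lies behind the barrier. The step ends 4.2 kcal/mol above its start. I also read off a barrier of 3.4 kcal/mol for the way back. Other ways out of this chair, and the other chair, were not computed.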